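`N#Cc1ccc([N:6]=[N+:3]=[N-:1])cc1.N#C[C:7]#[C:5]C#N>>N#Cc1ccc(-[n:6]2[n:3][n:1][c:5](C#N)[c:7]2C#N)cc1`

`C[Si](C)(C)C[N:6]=[N+:3]=[N-:1].N#C[C:7]#[C:5]C#N>>C[Si](C)(C)C[n:6]1[n:3][n:1][c:5](C#N)[c:7]1C#N`

Taken from left to right as drawn, the one reaction is a 1,3-dipolar cycloaddition of an azide to an alkyne and so is the other.

In both reactions the alkyne is the same molecule, with C5 and C7 as its triple-bonded carbons and a cyano group on each, and in both the azide unit runs N6, N3, N1, with N1 at its free end. The left-hand side of each reaction is two separate molecules, the azide and this alkyne; the right-hand side is one molecule. That molecule holds a five-membered ring of three nitrogen atoms and two carbon atoms. The right-hand side has two bonds that the left-hand side lacks, N6-C7 and N1-C5, and these close the ring, joining the two ends of the azide unit through the two alkyne carbons. No link between two atoms is gone. C7-C5, a triple bond on the left-hand side, is a ring bond on the right-hand side, and N3-N1 is a ring bond there as well. The changed group is the one on N6. In the 4-cyanophenyl member it is a benzene ring attached to N6 through one ring carbon, with a cyano group para to that carbon. In the (trimethylsilyl)methyl member it is a methylene carbon attached to N6 and carrying a silicon atom with three methyl groups. On both sides of each reaction the group sits directly on N6, an atom whose bonds change: on the left at one end of the azide unit, on the right on a ring nitrogen bonded to C7.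

The same structures, those optimised in the gas phase, are used in both media; the level B3LYP-D3(BJ)/def2-SVP and electronic energy are common to the four reaction energies; for both members the reaction energy is taken between the separate, relaxed molecules of the two sides, right-hand side less left-hand side; reaction energies are ranked with their signs, the more negative being the lower, and not ranked at 1.0 kcal/mol or less apart. The 4-cyanophenyl member has a reaction energy of -62.6 kcal/mol in the gas phase, the (trimethylsilyl)methyl member one of -74.5 kcal/mol: the (trimethylsilyl)methyl member is lower in reaction energy by 11.9 kcal/mol. In a conductor-like polarizable continuum model of toluene, -63.8 kcal/mol is computed as the reaction energy of the 4-cyanophenyl member, -76.0 kcal/mol as that of the (trimethylsilyl)methyl member: the (trimethylsilyl)methyl member is lower in reaction energy by 12.2 kcal/mol. The difference, the (trimethylsilyl)methyl member's reaction energy less the 4-cyanophenyl member's, is itself a reaction energy: that of a formal exchange, the (trimethylsilyl)methyl member's reaction run forwards and the 4-cyanophenyl member's run backwards. On going from the gas phase to the conductor-like model of toluene the reaction energy of the 4-cyanophenyl member shifts by -1.2 kcal/mol, the one of the (trimethylsilyl)methyl member by -1.5 kcal/mol; the difference between the two changes by 0.3 kcal/mol, from -11.9 kcal/mol to -12.2 kcal/mol. From 327 reactions of this class 420 pairs were formed and counted: a pair's difference changes by a median of 0.2 kcal/mol, against 0.6 kcal/mol for a reaction energy alone, both as sizes; in eight pairs out of ten the change is 0.6 kcal/mol or less; ranking is possible in the gas phase for 264 pairs: in the conductor-like model of toluene the ranking comes out the same in 237, opposite in none, too close to call in 27; this pair was itself counted. For one more pair from the class, the difference in the conductor-like model of toluene can be put equal to the one in the gas phase, a rule that is off by 0.6 kcal/mol or less eight times out of ten; the lower member stays the lower in 237 of 264 pairs that can be ranked; single reaction energies are shifted at least twice as much, 0.6 kcal/mol against 0.2 kcal/mol in the median; the 0.6 kcal/mol reflects how the differences scatter, not how accurate the continuum model is. This pair: a change of 0.3 kcal/mol in the difference, within the 0.6 kcal/mol that covers eight pairs in ten; and the (trimethylsilyl)methyl member keeps the lower reaction energy from the gas phase to the conductor-like model of toluene.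

How often such an estimate holds was counted on some computed cases of the class; for further cases it may hold less often.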